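Bonds to make and break in `O[CH:8]=[O:6].CC[C:3](O)([OH:5])[CH3:9]>>CC[C:3](O)=[O:5].O[CH:8]([OH:6])[CH3:9]`: C8-C9 and O6-H5 to make, C9-C3 and H5-O5 to break. This step is classed by the bonds that change in it: a carbon-carbon bond forms, a hydrogen-oxygen bond forms, a carbon-carbon bond breaks, a hydrogen-oxygen bond breaks, a carbon-oxygen single bond becomes a double bond and a carbon-oxygen double bond becomes a single bond; the other members are steps that start from two molecules, taken from a public data set and computed anew, that share this pattern. The class takes in which changing bonds share an atom and leaves out all else in a structure; in size the members go up to 10 non-hydrogen atoms.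

Two neutral molecules come in. One is formic acid, where C8 carries one hydrogen, a hydroxyl group and the doubly bonded O6. The other is a diol with both of its hydroxyl groups on the same carbon, C3. That carbon also carries an ethyl group and the methyl carbon C9, and one of its two hydroxyl groups is O5 with its hydrogen H5. The methyl carbon C9 passes from C3 to C8, and the hydrogen H5 passes from O5 to O6. C3-O5 rises to a double bond and C8-O6 drops to a single bond. At the saddle point the reacting atoms form a ring of six atoms. Two molecules come out, both neutral. One is propanoic acid, with C3 now bearing the ethyl group, a hydroxyl group and the double bond to O5. The other is a new diol, with C8 now bearing the methyl group, one hydrogen and two hydroxyl groups.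

Both barriers are electronic energies in the gas phase, counted from the separated molecules, on geometries from B3LYP-D3(BJ)/def2-SVP. At B3LYP-D3(BJ)/def2-SVP this step's barrier is 60.6 kcal/mol, at ωB97M-V/def2-TZVP 72.6 kcal/mol: a move by +12.0 kcal/mol. In its class, 119 steps computed alike, the same change comes to +9.9 kcal/mol in the median and to between +7.4 kcal/mol and +12.7 kcal/mol in eight of ten: this step lies inside that span. The barrier at ωB97M-V/def2-TZVP of a next step computed alike is estimated by its barrier at B3LYP-D3(BJ)/def2-SVP with the class's median added, give or take 2.8 kcal/mol: of the steps counted, eight of ten or more bear that out. 12.0 kcal/mol is this step's miss with nothing added, 2.1 kcal/mol its miss with the median added (60.6 kcal/mol gives 70.5 kcal/mol, against 72.6 kcal/mol at ωB97M-V/def2-TZVP); the second is within the allowance. This step is one of the 119 steps counted.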